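The question: in `C=C[C:2]1([C:1]#N)[NH:4][CH:9]1N>>[H]/[N:4]=[C:2](/C=C)[CH:9](N)[C:1]#N`, with C9-C1 to form and C2-C1 and C9-N4 to break, how high is the barrier, and what margin belongs on a further step of the same kind? Sorted by what happens to the bonds, this step stands with steps that start from one molecule, from two public data sets, recomputed at one level, in which likewise a carbon-carbon bond forms, a carbon-carbon bond breaks, a carbon-nitrogen bond breaks and a carbon-nitrogen single bond becomes a double bond. Of a structure only the changing bonds, and which of them have an atom in common, decide on membership; 10 non-hydrogen atoms is the largest member's size. The reactant `C=C[C:2]1([C:1]#N)[NH:4][CH:9]1N` is one molecule built on a ring of three atoms: C2, N4 and C9. C2 carries a vinyl group and the cyano group whose carbon is C1. N4 carries one hydrogen. C9 carries one hydrogen and an amino group. The break at C9-N4 opens the ring, and C2-N4 rises to a double bond. At the saddle point C1, C2, N4 and C9 form a ring of four atoms. The product `[H]/[N:4]=[C:2](/C=C)[CH:9](N)[C:1]#N` has no ring: C9 now bears the cyano group beside its amino group and hydrogen, while C2 bears the vinyl group and N4 its hydrogen on the new double bond. B3LYP-D3(BJ)/def2-SVP, gas phase, for energies, geometries and harmonic frequencies alike; in this class one molecule passes through the saddle point, and both barriers count from the minimum at the reactant end of the path. The energy that vibrations keep at absolute zero, the zero-point energy, differs between starting point and saddle point: that difference is added to the electronic barrier. In electronic energy the barrier is 55.0 kcal/mol, with zero-point energy 52.5 kcal/mol: this step's correction comes to -2.5 kcal/mol. The class is counted over 151 steps: their median correction is -3.2 kcal/mol, and four in five of them fall between -4.2 kcal/mol and -2.4 kcal/mol; the step told here lies inside that range. Taking 3.2 kcal/mol off the electronic barrier of each of these steps gave the one with zero-point energy to within 1.0 kcal/mol in at least four cases in five: the margin to keep. 55.0 kcal/mol less 3.2 kcal/mol leaves 51.8 kcal/mol; computed: 52.5 kcal/mol; the gap, 0.7 kcal/mol, lies inside the margin.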